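At the reactant end of the path stand two separate molecules, `[CH:8]#[N+:7][S-:9]` and `C[CH:1]=[CH2:4]`. In `[CH:8]#[N+:7][S-:9]`, C8 carries one hydrogen and is triply bonded to N7, and N7 is singly bonded to S9; the drawing puts a formal positive charge on N7 and a formal negative charge on S9. The partner `[CH2:4]=[CH:1]C` is propene: C1 carries the methyl group and one hydrogen and is doubly bonded to C4, the methylene end.

The product end is `C[C@@H:1]1[S:9][N:7]=[CH:8][CH2:4]1`, and its ring has five members. Going round that ring, one meets C1, S9, N7, C8, C4 and then C1 again. The drawing of the product has no formal charges, and C1 now carries four different substituents. Setting the two ends against each other, two bonds form. C8-C4 is a new bond that joins the carbon of the chain to the methylene end, and S9-C1 is a new bond that joins the sulfur to the carbon with the methyl group. C4-C1 drops to a single bond. C8-N7 is triple as drawn in the reactant and double as drawn in the product.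

Three questions remain open, and the drawings settle none of them. Where along the path does the transition state lie? How high is it? And do the two new bonds change together or one after the other?

The answers rest on a stated convention: the level is B3LYP-D3(BJ)/def2-SVP in the gas phase and the energies are given in electronic energy, unless something else is named; a barrier is counted from the complex of the two partners. For the changing bonds, the bond orders are of Wiberg's kind, in the IAO basis and the charges are IAO charges. The quantities to watch along the path are the energy and the two gaps that have to close, one between C8 and C4 and one between S9 and C1. In the calculation, at 1% of the stretch of the path in which the bonds change the electronic energy at B3LYP-D3(BJ)/def2-SVP in the gas phase is 4.4 kcal/mol above the complex of the two partners, with C8-C4 at 2.67 Å (bond order 0.05), S9-C1 at 3.11 Å (0.05).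

The next place to look is the saddle point, the top of the energy profile along this path. On the computed path, the transition state lies at 28% of the stretch of the path in which the bonds change. Judged by how far the bond changes have come, the transition state is early. The height of this saddle point is the quantity to take up next. For it the calculation yields a barrier of 8.8 kcal/mol in electronic energy above the complex of the two partners at B3LYP-D3(BJ)/def2-SVP in the gas phase. Beside it stands a barrier of 12.6 kcal/mol in electronic energy above the complex of the two partners at ωB97M-V/def2-TZVP//B3LYP-D3(BJ)/def2-SVP in the gas phase.

The remaining question concerns the two new bonds. A convenient marker for each one is the place on the path where it passes the middle of its change. In the calculation, C8-C4 is half changed at 40% of the stretch of the path in which the bonds change, and S9-C1 is half changed at 49% of that stretch. As for the form of the profile as a whole, the path runs in one stage.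

What is left to inspect is the ground beyond those markers, where the energy and the same two distances can be read once more. Along the same computed path, at 75% of the stretch of the path in which the bonds change the electronic energy at B3LYP-D3(BJ)/def2-SVP in the gas phase is 18.2 kcal/mol below the complex of the two partners, with C8-C4 at 1.55 Å (bond order 0.94), S9-C1 at 2.49 Å (0.73).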